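I start from the drawing, the way I start with any reaction: `CC(=O)[C:4]#[N+:9][N-:5]C.Fc1cc(F)cc([C:7]#[N:3])c1>>CC(=O)[c:4]1[n:9][n:5](C)[c:7](-c2cc(F)cc(F)c2)[n:3]1`. In the first partner, C4 carries an acetyl group and is triply bonded to N9. N9 has the formal positive charge and is bonded to N5, which has the formal negative charge and a methyl group. In the second partner, C7 is triply bonded to N3, and C7 is attached to a benzene ring with two fluorines on it. Two bonds must form, C4-N3 and N5-C7. The drawn product has a five-membered ring of three nitrogens and two carbons. The acetyl group, the methyl group and the fluorinated benzene ring stay on the atoms that carried them. The step drawn here, read from left to right, is a 1,3-dipolar cycloaddition of a nitrile imine to a nitrile.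

How high is the barrier on the way to that ring? From which starting point is it counted? And how far does the number move when the method changes and the structures stay put?

Some ground rules come first: what follows is electronic energy at ωB97M-V/def2-TZVP on geometries from B3LYP-D3(BJ)/def2-SVP in the gas phase wherever nothing else is named, with each barrier counted from the separated molecules. On that count, the step has a barrier in electronic energy above the separated molecules at ωB97M-V/def2-TZVP//B3LYP-D3(BJ)/def2-SVP in the gas phase that comes to 6.9 kcal/mol.

The two partners can also sit side by side as a complex at the start of the path, and that gives a second place to count from. For the same saddle point, the calculation finds a barrier in electronic energy above the complex of the two partners at ωB97M-V/def2-TZVP//B3LYP-D3(BJ)/def2-SVP in the gas phase that comes to 13.6 kcal/mol. As for the gap between the two starting points, counted from the complex of the two partners the barrier in electronic energy at B3LYP-D3(BJ)/def2-SVP in the gas phase is 9.5 kcal/mol higher than counted from the separated molecules. The depth of the complex is no sharp number here: in a double-zeta basis close partners borrow each other's basis functions, and that lowers both the complex and the transition state by a few kcal/mol against the separated molecules.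

Now I keep the structures and swap the method. Side by side, the barrier in electronic energy above the separated molecules in the gas phase, always with the saddle point and the minima on both sides as optimised at B3LYP-D3(BJ)/def2-SVP, comes to 2.0 kcal/mol at B3LYP-D3(BJ)/def2-SVP, 9.2 kcal/mol at M06-2X/def2-TZVP, 7.3 kcal/mol at ωB97X-D/6-311+G(d,p), 5.1 kcal/mol at ωB97X-D/def2-SVP and 6.9 kcal/mol at ωB97M-V/def2-TZVP. Three of these methods can also be read as shifts. Set against B3LYP-D3(BJ)/def2-SVP, M06-2X/def2-TZVP//B3LYP-D3(BJ)/def2-SVP raises the barrier, counted from the separated molecules, by 7.2 kcal/mol, both in electronic energy in the gas phase. Next, set against B3LYP-D3(BJ)/def2-SVP, ωB97X-D/6-311+G(d,p)//B3LYP-D3(BJ)/def2-SVP raises the barrier, counted from the separated molecules, by 5.3 kcal/mol, both in electronic energy in the gas phase. Finally, set against B3LYP-D3(BJ)/def2-SVP, ωB97X-D/def2-SVP//B3LYP-D3(BJ)/def2-SVP raises the barrier, counted from the separated molecules, by 3.1 kcal/mol, both in electronic energy in the gas phase.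

Where does the step lead once the ring has closed? The path ends with a reaction energy in electronic energy between the minima at the two ends of the path at B3LYP-D3(BJ)/def2-SVP in the gas phase that comes to -73.2 kcal/mol. The step has a reaction energy in electronic energy between the minima at the two ends of the path at ωB97M-V/def2-TZVP//B3LYP-D3(BJ)/def2-SVP in the gas phase that comes to -78.6 kcal/mol.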